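Could you walk me through this step, `c1cc2C([C@H](CNC(=O)CC[C@@H](C(O)=O)N)[C@H](Nc2cc1)C([CH:8]=[CH2:5])(C)C)=O.C1CCC(CC1)[C:4]#[N+:7][O-:2]>>C1(=O)[C@@H]([C@H](Nc2c1cccc2)C(C)([C@@H:8]1[CH2:5][C:4](C2CCCCC2)=[N:7][O:2]1)C)CNC(CC[C@@H](C(O)=O)N)=O`, and tell me how high its barrier is and how long the two new bonds are at the saddle point?

Here is a forecaster's first thought on seeing the structures: the alkene of the substrate should be unactivated and should get no strong polar assistance from the weak inductive donor attached to it. The forecaster saw the drawings, the changing bonds, the method and the questions, but no number.

Let us read the drawing before going on with that reasoning. The drawing shows a cycloaddition of a nitrile oxide to a terminal alkene. Two bonds form, C5-C4 and C8-O2, and C5-C8 becomes a single bond while C4-N7 drops from a triple to a double bond. C5 is the terminal methylene end of the alkene. C8 carries the carbon with two methyl groups, and C4 carries the cyclohexyl group.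

The forecaster reasoned that the dipole, which it mistakenly called bent (a nitrile oxide starts out linear), should be fairly easy to distort. It thought the carbon with two methyl groups would hinder the approach of O2. The forecaster judged that the cyclohexyl group would stabilise the dipole a little by mild electron donation. The forecaster also reasoned that the amine, amide and acid groups of the substrate might hold the two partners in a bound arrangement; some of that binding might be lost at the transition state. From these thoughts the forecaster inferred a single value for the barrier.

The lengths came next in its reasoning. The forecaster expected C5-C4 to be the more formed bond, thinking C5 unhindered and its overlap with C4 good. It reasoned that the groups at C8 should hold O2 further away.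

Now to the calculation. The source of both geometries and energies is a neural network potential named OrbMol v2. The potential approximates ωB97M-V with def2-TZVPD. A small network taught on similar steps at the potential's target DFT level corrected both geometries and energies. Energies are gas-phase electronic energy, measured from the complex of both partners.

The climb comes out as a 16.4 kcal/mol barrier. The blind forecast of 16.0 kcal/mol for the barrier was 0.4 kcal/mol too low. The start is one located arrangement of the partners, in one conformer, which need not be the lowest.

For the step as a whole there is an energy of reaction of -44.7 kcal/mol between the minima at either end.

Next, the bonds themselves. The charges and the Wiberg bond orders are from GFN2-xTB. The saddle point shows a bond order of 0.27 for C5-C4 in the transition state and a bond order of 0.18 for C8-O2. Beside these stand a bond order of 1.69 for C5-C8, a bond order of 2.11 for C4-N7 and a bond order of 1.35 for N7-O2.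

Charge moves between the partners too: the substrate has given up electron density at the transition state, and the cyclohexyl nitrile oxide has taken up electron density at the transition state.

For comparison, the product has C5-C4 at 1.50 Å at the product end of the path and C8-O2 at 1.45 Å at the path's product end.

That brings us to your question on the lengths. The computed saddle point shows a C5-C4 length of 2.16 Å. The guess of 2.22 Å for C5-C4 came out 0.06 Å too long. The carbon-oxygen bond appears with a C8-O2 distance of 2.34 Å in the transition structure, and the guess of 2.40 Å for C8-O2 ended up 0.06 Å too long.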